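Start with what is drawn. The reactant `C=C1[NH:9][O:1][C:2](C)=C1C` is a five-membered ring that holds O1 and N9 side by side. O1 is bonded to C2, and C2 carries a methyl group and a double bond to the neighbouring ring carbon, which has a methyl group of its own. N9 carries one hydrogen, and the ring carbon on its other side bears an exocyclic methylene group. The product `C=C1C(C)=[C:2](C)[N@H+:9]1[O-:1]` is a four-membered ring. O1 now hangs outside that ring on N9, with a formal negative charge on oxygen and a formal positive charge on nitrogen. Two bonds make the difference between the drawings. N9-C2 forms. C2-O1 breaks. The bond between oxygen and nitrogen is drawn on both sides.

What would one expect from the drawings alone? The forecaster reasoned that the small ring with its double bond and the separated charges should make the product costly. It reasoned that the transition state should therefore look like that product, so it should come late. The forecaster thought that N9 and C2 start apart across the ring, so the carbon-oxygen bond would have to stretch before nitrogen could swing in. Cleavage was expected to run ahead of closure. The forecaster pictured a single saddle with no intermediate, so one stage was expected. A very demanding barrier was expected, because the old bond would be given up before the new one could pay it back.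

Now the path itself, from the reactant end onward. On conventions, the level is B3LYP-D3(BJ)/def2-SVP in the gas phase and the energies are given in electronic energy, unless something else is named; a barrier is counted from the minimum at the reactant end of the path. For the bonds, the bond orders are of Wiberg's kind, in the IAO basis.

The thing to look at on the way up is the distance from nitrogen to the methyl-bearing carbon, set against the old bond to oxygen. In the calculation, 26% into the stretch of the path in which the bonds change, the electronic energy at B3LYP-D3(BJ)/def2-SVP in the gas phase stands at 74.1 kcal/mol above the minimum at the reactant end of the path; N9-C2 is 1.83 Å long (bond order 0.17), C2-O1 is 1.46 Å long (0.88).

Next, where is the top? The computed path shows an 89.7 kcal/mol barrier in electronic energy above the minimum at the reactant end of the path at B3LYP-D3(BJ)/def2-SVP in the gas phase. A single-point check on the same geometries returns an 88.0 kcal/mol barrier in electronic energy above the minimum at the reactant end of the path at ωB97M-V/def2-TZVP//B3LYP-D3(BJ)/def2-SVP in the gas phase. On the height, the blind forecast of 50.0 kcal/mol for the barrier in electronic energy above the minimum at the reactant end of the path at B3LYP-D3(BJ)/def2-SVP in the gas phase came out 39.7 kcal/mol too low. In terms of location, the transition state lies at 55% of the stretch of the path in which the bonds change. The blind forecast that the transition state would be late does not hold: judged by how far the bond changes have come, the transition state is central.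

Beyond the top, the atom to watch is the oxygen and what remains of its hold on carbon. There, 74% into the stretch of the path in which the bonds change, the electronic energy at B3LYP-D3(BJ)/def2-SVP in the gas phase stands at 86.2 kcal/mol above the minimum at the reactant end of the path; N9-C2 is 1.48 Å long (bond order 0.84), C2-O1 is 1.65 Å long (0.52).

How do the two bond changes line up against each other? For the new bond, N9-C2 is half changed at 44% of the stretch of the path in which the bonds change. For the old bond, C2-O1 is half changed at 69% of that stretch. The sequence: the blind forecast that C2-O1 would change before N9-C2 along the path does not hold: along the path N9-C2 changes before C2-O1.

What is left is the shape of the profile as a whole, and here the forecast that the path would run in one stage holds: the path has a single stage.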